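`CC[N:6]=[N+:7]=[N-:5].C[C:4](C=O)=[CH2:8]>>CC[N:6]1[N:7]=[N:5][CH2:8][C@@:4]1(C)C=O`

`CC[N:6]=[N+:7]=[N-:5].CS(=O)(=O)[C:4](C)=[CH2:8]>>CC[N:6]1[N:7]=[N:5][CH2:8][C@@:4]1(C)S(C)(=O)=O`

The pair shown is made of two reactions of a single class: from left to right as drawn, a 1,3-dipolar cycloaddition of an azide to an alkene each time.

The formyl member and the methylsulfonyl member share one left-hand molecule, `CC[N:6]=[N+:7]=[N-:5]`: a chain of three nitrogen atoms in which N6 carries the ethyl group, N7 stands in the middle and N5 at the end, with formal charges on N7 and N5. The other left-hand molecule is, in each case, an alkene with the double bond C4-C8, in which C8 is a methylene end and C4 carries a methyl group and one other group. The right-hand side of each reaction is a single molecule, `CC[N:6]1[N:7]=[N:5][CH2:8][C@@:4]1(C)C=O` for the formyl member and `CC[N:6]1[N:7]=[N:5][CH2:8][C@@:4]1(C)S(C)(=O)=O` for the methylsulfonyl member, and each holds a ring of five atoms: N6, N7, N5, C8 and C4. The new bonds on that side are the same in both members: N6-C4 forms, and N5-C8 forms. C4-C8 drops to a single bond, N6-N7 drops to a single bond, and the formal charges on N7 and N5 are gone. The changed group is the other group on C4: the formyl member has a formyl group there, joined through its carbon, and the methylsulfonyl member has a methylsulfonyl group, joined through its sulfur. On both sides of each reaction this group sits directly on C4, an atom whose bonds change.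

The four numbers rest on the structures optimised at B3LYP-D3(BJ)/def2-SVP, on which the harmonic frequencies are computed at the same level; lower means more negative or less positive, and a lower member is named only where the two differ by more than 1.0 kcal/mol; only the kind of energy changes; level and medium stay B3LYP-D3(BJ)/def2-SVP and the gas phase; right-hand side less left-hand side, taken between the separate, relaxed molecules of the two sides: that is either member's reaction energy; the conditions behind a free energy are an ideal gas at 1 atm for each molecule, and 298.15 K; both reactions join two molecules into one; the entropy lost with the free motion of two molecules enters only the free energy, with a plus sign.

Taken in electronic energy, the reaction energy is -24.2 kcal/mol in the formyl member's case and -34.1 kcal/mol in the methylsulfonyl member's, so that the methylsulfonyl member lies 9.9 kcal/mol lower.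

For the reaction energy in free energy the calculation returns -6.5 kcal/mol for the formyl member and -16.4 kcal/mol for the methylsulfonyl member; the difference comes to 9.9 kcal/mol, and the lower value belongs to the methylsulfonyl member.

The difference, the methylsulfonyl member's reaction energy less the formyl member's, is itself a reaction energy: that of a formal exchange, the methylsulfonyl member's reaction run forwards and the formyl member's run backwards.

Between electronic energy and free energy the shifts in reaction energy are +17.7 kcal/mol for the formyl member, +17.7 kcal/mol for the methylsulfonyl member: the difference stays at -9.9 kcal/mol, the same to the tenth.

For this class the count runs over 490 pairs, which draw on 505 reactions: this change of the kind of energy shifts a reaction energy by 17.6 kcal/mol and the difference within a pair by 0.4 kcal/mol, median sizes; in eight pairs out of ten the difference changes by at most 0.7 kcal/mol; for the 350 pairs that can be ranked in electronic energy, the ranking in free energy is the same in 320, reversed in 1 and too close to call in 29; that count includes this pair.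

On a further pair from this class, take the difference as it stands in electronic energy and use that value in free energy: eight pairs out of ten stay within 0.7 kcal/mol; the lower member stays the lower in 320 of 350 pairs that can be ranked; for a single reaction energy the median shift is 17.6 kcal/mol, two times the difference's 0.4 kcal/mol or more; whether the harmonic treatment is right in itself, these counts do not say.

The rule holds exactly here: the difference is the same to the tenth at both settings; and the methylsulfonyl member keeps the lower reaction energy from electronic energy to free energy.

How often such an estimate holds was counted on some computed cases of the class; for further cases it may hold less often.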